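We have on the board an allyl vinyl ether with a benzyl group on the carbon next to oxygen, and beside it an open-chain aldehyde with an alkene in the chain: `c1ccc(C[C@@H:2]([O:3][CH:7]=[CH2:5])[CH:1]=[CH2:8])cc1>>c1ccc(C/[CH:2]=[CH:1]/[CH2:8][CH2:5][CH:7]=[O:3])cc1`. One bond forms, C5-C8, between the two methylene ends, and one bond breaks, O3-C2. The reacting atoms make a ring of six atoms at the transition state, a boat.

In e, and in the order reactant end of the path, transition state, product end, the labelled atoms bear these IAO charges, at B3LYP-D3(BJ)/def2-SVP: C5 -0.40, -0.34, -0.29; C7 0.07, 0.15, 0.27; O3 -0.33, -0.45, -0.37; C2 0.10, 0.04, -0.14; C1 -0.14, -0.17, -0.15; C8 -0.28, -0.21, -0.23.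

O3 is the ether oxygen, tied to the vinyl group on one side and to the benzyl-bearing carbon on the other, and among the labelled atoms O3 has become more negative by 0.12 e on the way to the transition state, more than any other. By the transition state about half of the shift in charge on the labelled atoms has taken place.

Once more in the order reactant end of the path, transition state, product end, the bonds that change have these Wiberg orders (IAO basis, at B3LYP-D3(BJ)/def2-SVP): C5-C8 0.00, 0.28, 1.00; O3-C2 0.92, 0.35, 0.00; C7-O3 1.08, 1.42, 1.93; C2-C1 1.01, 1.38, 1.91; C5-C7 1.86, 1.52, 1.00; C1-C8 1.97, 1.56, 1.03.

C2 is the stereocentre that carries the benzyl group, while C5 and C8 are the terminal carbons of the vinyl group and the allyl group; at the transition state O3-C2, which breaks, has gone through 62% of its change in bond order, the most among the bonds that form or break, and C5-C8, which forms, through 28%, the least. A synchronicity of 1 would mean that the bonds that form or break (C5-C8 and O3-C2) have all gone through the same share of their change in bond order at the transition state; it is 0.62, and the bonds that only change their order are not counted in it.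

The oxygen sits where two of the changing bonds end, the one to the vinyl carbon C7 and the one to C2. The Wiberg orders of an atom's own changing bonds, summed at the reactant end of the path, then at the transition state, then at the product end: O3 (O3-C2 and C7-O3): 2.00, 1.77, 1.93, with its lowest value at the transition state.

For the passage of the ether through this boat-shaped ring of six atoms to the aldehyde, our calculation gives a barrier of 36.5 kcal/mol in electronic energy above the reactant at its lowest located minimum at ωB97M-V/def2-TZVP//B3LYP-D3(BJ)/def2-SVP in the gas phase.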